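Start with the groups at the reacting atoms, as the scheme draws them: `CC[C:1](C)=[N+:6]=[N-:8].O=C(C(F)(F)F)[CH:7]=[CH2:9]>>CC[C@@:1]1(C)[N:6]=[N:8][C@H:7](C(=O)C(F)(F)F)[CH2:9]1`. As drawn, from left to right, this step is a 1,3-dipolar cycloaddition of a diazo compound to an alkene. The left side holds two molecules. In the diazo compound `CC[C:1](C)=[N+:6]=[N-:8]`, C1 carries a methyl group and an ethyl group and stands at one end of the chain C1, N6, N8; N6 bears a formal positive charge and N8 a formal negative charge. In the alkene `O=C(C(F)(F)F)[CH:7]=[CH2:9]`, C7 carries a carbonyl group whose carbon also bears a trifluoromethyl group, and C9 is a methylene end. The right side holds one molecule, `CC[C@@:1]1(C)[N:6]=[N:8][C@H:7](C(=O)C(F)(F)F)[CH2:9]1`, a five-membered ring made of C1, N6, N8, C7 and C9. Two bonds are new, and each links one starting molecule to the other. C1-C9 forms between the carbon with the two alkyl groups and the methylene end. N8-C7 forms between the end nitrogen and the carbon with the carbonyl group. C1-N6 drops to a single bond, and C9-C7 drops to a single bond. The formal charges on N6 and N8 are gone, and the product is drawn with none. C1 and C7 are stereocentres in the product, each with its configuration drawn. Geometries, harmonic frequencies and energies are all computed at B3LYP-D3(BJ)/def2-SVP in the gas phase; in this class two molecules become one; a reaction energy here is the product side's energy less the reactant side's, taken between the separate, relaxed molecules of the two sides. This step has an electronic reaction energy of -34.2 kcal/mol; with zero-point energy it stands at -29.8 kcal/mol: a correction of +4.4 kcal/mol. The correction is a change in zero-point energy, the energy that every vibration keeps even at absolute zero: one molecule made from two has more vibrations than the two had together. Taking every class together, over 22,029 computed steps in which two molecules become one, none larger than 28 non-hydrogen atoms, the corrections have their median at +4.5 kcal/mol; +3.4 kcal/mol to +5.6 kcal/mol holds four in five; for a step whose class is not counted, that gives: electronic reaction energy plus 4.5 kcal/mol, margin 1.1 kcal/mol. That count is mostly of cycloadditions, though, and a whole class of any kind can lie outside its margin. +4.9 kcal/mol is the median correction of 719 counted steps of this one class; four in five of them lie from +4.1 kcal/mol to +5.6 kcal/mol; the step told here stands inside that range. On a further step of the class the estimate of the reaction energy with zero-point energy is its electronic reaction energy plus 4.9 kcal/mol, give or take 0.8 kcal/mol, as far as that range reaches from the median; a margin here is on the correction alone, not on the reaction energy's own accuracy. For this step the count of molecules alone leads to -29.7 kcal/mol, the calculation to -29.8 kcal/mol: a gap of 0.1 kcal/mol, inside the count's margin of 1.1 kcal/mol. The class's rule yields -34.2 kcal/mol plus 4.9 kcal/mol, that is -29.3 kcal/mol, and leaves 0.5 kcal/mol to the computed -29.8 kcal/mol: inside the class's margin of 0.8 kcal/mol; of the two the rule by the count of molecules lands nearer.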